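Start with the ring in which the bonds change, the ring of five reacting atoms at the saddle point of this reaction: `Br[C:5]#[N+:9][O-:3].CC(=O)/[CH:1]=[CH:2]/C(F)(F)F>>CC(=O)[C@@H:1]1[O:3][N:9]=[C:5](Br)[C@H:2]1C(F)(F)F`. Those five atoms are C5, N9, O3, C1 and C2.

What do you have on the left? The first partner, `[O-:3][N+:9]#[C:5]Br`, is a nitrile oxide. Read along its chain and you meet O3 with the negative charge, N9 with the positive charge, and C5, which carries the bromine and a triple bond to N9.

And the other partner? `CC(=O)/[CH:1]=[CH:2]/C(F)(F)F` is an alkene with a double bond between C1 and C2. C1 bears the acetyl group, C2 bears the trifluoromethyl group, and the two groups stand on opposite sides of that double bond.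

Where do the ends of the chain go? Look at the product as drawn, `CC(=O)[C@@H:1]1[O:3][N:9]=[C:5](Br)[C@H:2]1C(F)(F)F`. O3 is bonded to C1, the carbon with the acetyl group, and C5 is bonded to C2, the carbon with the trifluoromethyl group.

Now count the changes. Two bonds form, C5-C2 and O3-C1, and no bond breaks. C5-N9 drops to a double bond, and C2-C1 drops to a single bond. O3-N9 is drawn as a single bond on both sides of the arrow.

What has become of the formal charges? The plus on N9 and the minus on O3 are gone from the product, where a ring runs through O3, N9, C5, C2 and C1. C1 and C2 are drawn there as stereocentres.

How high is the barrier to this ring closure?

Each number in a solvent rests on single points at the gas-phase geometries, in electronic energy at B3LYP-D3(BJ)/def2-SVP, and is set against the gas phase; the barrier is counted from the complex of the two partners; up to 0.5 kcal/mol counts as about the same. For this saddle point, the calculation finds a barrier of 9.4 kcal/mol in the gas phase. For acetonitrile, the conductor-like model raises the barrier by 0.6 kcal/mol; SMD raises it by 0.3 kcal/mol: the second counts as about the same as in the gas phase. The acetyl group stays on C1 on both sides of the arrow. For toluene, the conductor-like model raises the barrier by 0.3 kcal/mol; SMD raises it by 0.3 kcal/mol: both count as about the same as in the gas phase. The trifluoromethyl group stays on C2 on both sides of the arrow. In the conductor-like model the barrier comes out about the same in acetonitrile and in toluene: 0.3 kcal/mol apart. By charge is meant the IAO charge. The labelled atoms are C5, N9 and O3 of the nitrile oxide and C1 and C2 of the alkene; at them C5-C2 and O3-C1 form, C5-N9 drops to a double bond and C2-C1 drops to a single bond. Signs aside, the labelled atoms bear 0.21 e less charge at the transition state than at the reactant end of the path. In every 100 steps computed alike whose labelled atoms bear over 0.10 e less charge, signs aside, at the transition state, acetonitrile in the conductor-like model lowers the barrier in 31, raises it in 34 and leaves it about the same in 35: this step belongs to the 34 with the higher barrier; in SMD acetonitrile leaves this step's barrier about the same.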